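`C/[CH:5]=[CH:2]/[CH:3]=[CH:1]/Cl.FC(F)(F)c1cccc([CH:9]=[O:7])c1`

A methyl group sits on C5 and a chlorine on C1, the two ends of the diene chain, while C9 is an aldehyde carbon bearing O7 and an aryl ring with a trifluoromethyl group at the meta position: `C/[CH:5]=[CH:2]/[CH:3]=[CH:1]/Cl.FC(F)(F)c1cccc([CH:9]=[O:7])c1>>C[C@@H:5]1[CH:2]=[CH:3][C@H:1](Cl)[O:7][C@@H:9]1c1cccc(C(F)(F)F)c1`. As drawn, from left to right, this step is a hetero-Diels-Alder reaction of a diene with a heterodienophile. The bonds C5-C9 and C1-O7 form. C2-C3 rises to a double bond, and C5-C2, C3-C1 and C9-O7 each drop to a single bond. The transition state is endo, and its reacting atoms form a ring of six atoms.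

From these structures one would expect a carbonyl partner to be poorer than an alkene. The forecaster reasoned that its pi bond is strong and its orbitals low in energy. The trifluoromethyl group was thought to help by lowering the empty orbital of the carbonyl. The chlorine on C1 should mildly deactivate the diene, and reaching the cisoid form should cost some conjugation. For the overall energy, the forecaster argued that two pi bonds become two sigma bonds. Losing the strong carbonyl pi bond should make the step give out much less energy than an all-carbon cycloaddition. The chlorine next to the ring oxygen should bring some stabilization, while the conjugation of the aryl ring with the carbonyl would be lost.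

Here the level is ωB97M-V/def2-TZVP//B3LYP-D3(BJ)/def2-SVP in the gas phase, energies are told in electronic energy and a barrier is measured from the separated molecules, save where something else is named. The calculation gives a 23.3 kcal/mol barrier in electronic energy above the separated molecules at ωB97M-V/def2-TZVP//B3LYP-D3(BJ)/def2-SVP in the gas phase. The blind forecast of 27.0 kcal/mol for the barrier in electronic energy above the separated molecules at ωB97M-V/def2-TZVP//B3LYP-D3(BJ)/def2-SVP in the gas phase was 3.7 kcal/mol too high. Zero-point energy brings a 25.2 kcal/mol barrier in electronic energy with zero-point energy above the separated molecules at ωB97M-V/def2-TZVP//B3LYP-D3(BJ)/def2-SVP in the gas phase. Next comes a 24.2 kcal/mol barrier in enthalpy above the separated molecules at ωB97M-V/def2-TZVP//B3LYP-D3(BJ)/def2-SVP in the gas phase. Free energy arrives at a 39.4 kcal/mol barrier in free energy (harmonic, 1 atm) above the separated molecules at ωB97M-V/def2-TZVP//B3LYP-D3(BJ)/def2-SVP in the gas phase. Low modes treated after Grimme give a 40.3 kcal/mol barrier in free energy (low modes after Grimme, 1 atm) above the separated molecules at ωB97M-V/def2-TZVP//B3LYP-D3(BJ)/def2-SVP in the gas phase.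

A standard state names the reference amount of each species, a fixed pressure for a gas or a fixed concentration for a dissolved species. The concentration scale brings a 37.5 kcal/mol barrier in free energy (harmonic, 1 M) above the separated molecules at ωB97M-V/def2-TZVP//B3LYP-D3(BJ)/def2-SVP in the gas phase. With the Grimme treatment, that scale brings a 38.4 kcal/mol barrier in free energy (low modes after Grimme, 1 M) above the separated molecules at ωB97M-V/def2-TZVP//B3LYP-D3(BJ)/def2-SVP in the gas phase.

The path has a reaction energy that comes to -19.5 kcal/mol in electronic energy between the minima at the two ends of the path at ωB97M-V/def2-TZVP//B3LYP-D3(BJ)/def2-SVP in the gas phase. The same path has a reaction energy that comes to -15.7 kcal/mol in electronic energy between the minima at the two ends of the path at B3LYP-D3(BJ)/def2-SVP in the gas phase. The step has a reaction energy that comes to -22.9 kcal/mol in electronic energy between the separate, relaxed molecules of the two sides at ωB97M-V/def2-TZVP//B3LYP-D3(BJ)/def2-SVP in the gas phase. The blind forecast of -15.0 kcal/mol for the reaction energy in electronic energy between the separate, relaxed molecules of the two sides at ωB97M-V/def2-TZVP//B3LYP-D3(BJ)/def2-SVP in the gas phase was 7.9 kcal/mol too high.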